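`Fc1cccc([C@@H:4]2[CH2:6][C@@H:11]3[CH:7]=[CH:9][C@H:5]2[CH:3]=[CH:1]3)c1>>Fc1cccc([CH:4]=[CH2:6])c1.[cH:11]1[cH:7][cH:9][cH:5][cH:3][cH:1]1`

`O=C(C(F)(F)F)[C@@H:4]1[CH2:6][C@@H:11]2[CH:7]=[CH:9][C@H:5]1[CH:3]=[CH:1]2>>O=C(C(F)(F)F)[CH:4]=[CH2:6].[cH:11]1[cH:7][cH:9][cH:5][cH:3][cH:1]1`

Read from left to right, both reactions drawn here are of one class: each is a retro-Diels-Alder loss of an alkene from a bicyclooctadiene to an arene.

One group separates the two reactions: the substituent on C4 is a 3-fluorophenyl group in the 3-fluorophenyl member and a trifluoroacetyl group in the trifluoroacetyl member, and the rest of the two reactants is drawn alike. In the 3-fluorophenyl member this substituent is a benzene ring joined to C4 through one ring carbon, with fluorine on a ring carbon meta to that point of attachment. In the trifluoroacetyl member it is a carbonyl group joined to C4 through its carbon, and that carbon also carries a trifluoromethyl group. The shared skeleton has two bridgehead atoms, C5 and C11, linked by three two-carbon bridges: C4 and C6 joined by a single bond, C7 and C9 joined by a double bond, and C3 and C1 joined by a double bond. C6 is a methylene carbon. In both members two bonds break, C11-C6 and C5-C4, and C4-C6 rises to a double bond. The six carbons C11, C7, C9, C5, C3 and C1 make up the ring of the arene. The substituent stands directly on C4, an atom of the breaking bond C5-C4, and C6 lies next to it. The products of each member are benzene and an alkene that keeps the member's group on C4.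

The geometries come from B3LYP-D3(BJ)/def2-SVP for both kinds of energy, the harmonic frequencies from the same level; which barrier is the lower is said only for gaps over 1.0 kcal/mol; for either member a barrier is the height above the reactant at its lowest located minimum; the numbers compared are barriers at B3LYP-D3(BJ)/def2-SVP in the gas phase; a free energy here means 298.15 K and an ideal gas at 1 atm for every molecule.

The 3-fluorophenyl member's barrier stands at 23.6 kcal/mol and the trifluoroacetyl member's at 18.2 kcal/mol in electronic energy, a gap of 5.4 kcal/mol with the trifluoroacetyl member as the lower.

In free energy one finds a barrier of 20.7 kcal/mol for the 3-fluorophenyl member and of 16.0 kcal/mol for the trifluoroacetyl member; the gap is 4.7 kcal/mol, and the lower barrier is the trifluoroacetyl member's.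

The change from electronic energy to free energy moves the 3-fluorophenyl member's barrier by -2.9 kcal/mol and the trifluoroacetyl member's by -2.2 kcal/mol; the gap between the two, counted as the trifluoroacetyl member's barrier less the 3-fluorophenyl member's, changes from -5.4 kcal/mol to -4.7 kcal/mol, by 0.7 kcal/mol.

For the 130 pairs counted in this class, which 110 reactions make up, a barrier's move has a median size of 2.9 kcal/mol, a gap's move one of 0.2 kcal/mol, and eight of ten gaps move by no more than 0.6 kcal/mol; of the 61 pairs whose gap is called in electronic energy, the order in free energy is the same in 60, the reverse in none and too close to call in 1; this pair is one of those counted.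

If a further pair of this class is in question, the gap in free energy is usually found within 0.6 kcal/mol of the gap in electronic energy; a single barrier is another matter: its median move, 2.9 kcal/mol, is at least twice the gap's, 0.2 kcal/mol; what is counted is what the change of the kind of energy does to a pair's gap, not the error of the harmonic treatment.

Worked on this pair: a move of 0.7 kcal/mol, beyond the allowance of 0.6 kcal/mol; the pair's order holds: the trifluoroacetyl member has the lower barrier in electronic energy and in free energy.

How often such an estimate holds was counted on some computed cases of the class; for further cases it may hold less often.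

B3LYP-D3(BJ)/def2-SVP puts the electronic barriers too low: on the same geometries ωB97M-V/def2-TZVP gives 31.8 kcal/mol for the 3-fluorophenyl member and 26.8 kcal/mol for the trifluoroacetyl member.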